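In `O=[C:1]1[C@@H:10]2[CH:6]=[CH:7][C@:5](C(F)(F)F)([O:3]1)[CH:9]=[C:8]2C(F)(F)F>>O=[C:1]=[O:3].FC(F)(F)[c:5]1[cH:7][cH:6][cH:10][c:8](C(F)(F)F)[cH:9]1`, a trifluoromethyl group sits on C5, one of the two bridgehead carbons that react, and a second one sits on C8, the alkene carbon joined to the other bridgehead, C10.

As drawn, from left to right, this step is a retro-Diels-Alder loss of carbon dioxide from the bicyclic adduct of a 2-pyrone and an alkyne.

What does the reactant hold at its two bridgeheads? C5 carries O3, C7, C9 and its trifluoromethyl group, and it has no hydrogen. C10 carries C1, C6, C8 and one hydrogen. Three bridges of two atoms each link C5 to C10: the alkene C6-C7, the alkene C8-C9 and the lactone unit O3-C1, in which C1 is the carbonyl carbon. Any two of these bridges close a six-membered ring.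

Which bonds break? There are two, and each joins a bridgehead to the lactone bridge: C10-C1 breaks, and C5-O3 breaks in the same step.

What becomes of the lactone bridge? It becomes carbon dioxide, `O=[C:1]=[O:3]`. O3-C1 rises to a double bond.

What becomes of the two alkene bridges? Their four carbons and the two bridgeheads make up the ring of `FC(F)(F)[c:5]1[cH:7][cH:6][cH:10][c:8](C(F)(F)F)[cH:9]1`, a benzene with its trifluoromethyl groups on C5 and C8, meta to each other across C9. C10-C6, C10-C8, C7-C5 and C5-C9 each gain double-bond character. C6-C7 and C8-C9, drawn double in the reactant, become ring bonds of the benzene.

Barriers are told in electronic energy, at B3LYP-D3(BJ)/def2-SVP; every barrier is taken from the reactant at its lowest located minimum; nothing was optimised in a solvent model: the gas-phase geometries are kept, and the energy in such a model is computed on them as they are.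

For this step a barrier of 16.3 kcal/mol in the gas phase stands beside one of 15.6 kcal/mol in a conductor-like polarizable continuum model of acetonitrile: the change of medium shifts the barrier by -0.7 kcal/mol.

Among the steps counted for the class, 367 in all, the median of the shifts is -1.0 kcal/mol, and -1.8 kcal/mol to -0.2 kcal/mol is the span of eight in ten; this step, itself counted, lies within that span.

Turning to a further step of this class, the estimate of the barrier in the conductor-like model of acetonitrile is the value in the gas phase less 1.0 kcal/mol, the margin being 0.8 kcal/mol (so far does the span reach from its median); the margin tells how well the one medium's barrier can stand in for the other's, nothing on the continuum model's accuracy; more than half of the median shift is margin here (0.8 kcal/mol of 1.0 kcal/mol): the direction carries to a further step, the size much less so.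

For the step at hand, 16.3 kcal/mol less 1.0 kcal/mol gives 15.3 kcal/mol, while the conductor-like model of acetonitrile gives 15.6 kcal/mol, and that leaves 0.3 kcal/mol, inside the margin; with nothing taken off the gap would be 0.7 kcal/mol.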